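Which bonds change in the step `C[Si](C)(C)[N:5]=[N+:4]=[N-:9].CC[C:6]#[CH:2]>>CC[c:6]1[n:5]([Si](C)(C)C)[n:4][n:9][cH:2]1`, and what does its reaction energy come to?

The ring of atoms in which the bonds change has five members: N5, N4 and N9 from the azide `C[Si](C)(C)N=[N+]=[N-]`, and C6 and C2 from the alkyne `C#CCC`. As drawn, from left to right, this step is a 1,3-dipolar cycloaddition of an azide to an alkyne.

The azide is trimethylsilyl azide, a chain of three nitrogens in which N5 is double-bonded to N4 and N4 is double-bonded to N9, with a formal plus charge on N4 and a formal minus charge on N9. The alkyne is a terminal one, and its triple bond is C6-C2. The product side holds one neutral molecule, the triazole `CC[c:6]1[cH:2][n:9][n:4][n:5]1[Si](C)(C)C`, an aromatic ring of five atoms. Two bonds are new on the product side: N5-C6 forms and N9-C2 forms. No drawn bond is gone: C6-C2, N5-N4 and N4-N9 stand in the product as bonds of the aromatic ring. The new bond N5-C6 joins the nitrogen bearing the trimethylsilyl group to the carbon bearing the ethyl group, and these two groups stand on neighbouring ring atoms in the product. The new bond N9-C2 joins the end nitrogen of the azide, which bears no group, to the alkyne carbon bearing hydrogen.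

Both reaction energies are taken between the separate, relaxed molecules of the two sides, the reactant side's energy being taken off the product side's; the class is one in which two molecules become one; everything here is at B3LYP-D3(BJ)/def2-SVP in the gas phase, the geometries and harmonic frequencies too; 298.15 K, every species an ideal gas at 1 atm. The correction of this step is +18.5 kcal/mol: its reaction energy is -66.0 kcal/mol in electronic energy and -47.5 kcal/mol in free energy. Two molecules end as one, so free motion has turned into vibration: the entropy term alone comes to +15.1 kcal/mol; the remaining +3.4 kcal/mol of the correction comes from zero-point energy and thermal enthalpy. Leaving the class aside and counting all 22,021 computed steps in which two molecules become one, none larger than 28 non-hydrogen atoms, the median correction is +18.1 kcal/mol, four in five from +16.1 kcal/mol to +19.7 kcal/mol; where no class is known, add 18.1 kcal/mol to the electronic reaction energy and keep a margin of 2.0 kcal/mol. That count is mostly of cycloadditions, though, and a whole class of any kind can lie outside its margin, often at about 15 kcal/mol. Set apart as this class, 427 counted steps show a median correction of +18.3 kcal/mol, with +16.9 kcal/mol to +19.8 kcal/mol for four in five; the step told here stands inside that range. On a further step of the class the estimate of the reaction energy in free energy is its electronic reaction energy plus 18.3 kcal/mol, give or take 1.5 kcal/mol, that range's farthest reach from its median; both margins are on the correction between the two kinds of energy, neither on the level's own error. This step by the coarser rule: -47.9 kcal/mol, against -47.5 kcal/mol from the calculation, a gap of 0.4 kcal/mol, inside that rule's margin of 2.0 kcal/mol. The class's rule on this step: -66.0 kcal/mol plus 18.3 kcal/mol gives -47.7 kcal/mol, 0.2 kcal/mol from the computed -47.5 kcal/mol, inside the class's margin of 1.5 kcal/mol; on this step the class's rule is the closer of the two.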